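`c1coc([S@@:7]([S:1][CH3:9])=[O:5])n1>>[CH2:9]=[S:1].c1coc([S:7][OH:5])n1`

`Brc1ccc([S@:7]([S:1][CH3:9])=[O:5])cc1>>[CH2:9]=[S:1].Brc1ccc([S:7][OH:5])cc1`

The two reactions drawn here belong to one class: read from left to right, each is a syn elimination of a thiosulfinate over five centres, giving a thiocarbonyl compound and a sulfenic acid.

Both reactions share one reacting core: a methyl group on S1, with S1 bonded to S7 and S7 double-bonded to O5. C9 is the methyl carbon and H9 one of its hydrogens. The five centres are C9, H9, O5, S7 and S1. The same bonds change in both reactions: H9-O5 forms, H9-C9 breaks and S1-S7 breaks. C9-S1 rises to a double bond, and S7-O5 drops to a single bond. The third substituent on S7 is the one group that differs. In the oxazol-2-yl member it is a five-membered ring holding one oxygen and one nitrogen, bonded to S7 through the ring carbon between these two heteroatoms. In the 4-bromophenyl member it is a benzene ring bonded to S7 through one ring carbon, with bromine on the ring carbon para to that one. The group stands directly on S7, an atom that loses a bond, and none of its own ring atoms is a reacting atom. One product is thioformaldehyde, with C9 and S1 joined by the double bond. The other is the sulfenic acid that keeps the group on S7, with S7 bonded to O5 and O5 bonded to the former H9.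

All barriers here are electronic energies in the gas phase; the geometries come from B3LYP-D3(BJ)/def2-SVP for both levels; either member's barrier starts from the reactant at its lowest located minimum; gaps of 1.0 kcal/mol or less are left uncalled. The oxazol-2-yl member comes to a barrier of 25.6 kcal/mol at M06-2X/def2-TZVP, the 4-bromophenyl member to one of 27.8 kcal/mol; between the two lies a gap of 2.2 kcal/mol, the oxazol-2-yl member being the lower. For the oxazol-2-yl member the barrier at ωB97M-V/def2-TZVP is 27.7 kcal/mol, for the 4-bromophenyl member it is 29.9 kcal/mol; the oxazol-2-yl member's is the lower by 2.2 kcal/mol. Going from M06-2X/def2-TZVP to ωB97M-V/def2-TZVP, the barrier of the oxazol-2-yl member moves by +2.1 kcal/mol, that of the 4-bromophenyl member by +2.1 kcal/mol; the gap, the 4-bromophenyl member's barrier less the oxazol-2-yl member's, stays at +2.2 kcal/mol: unchanged to the tenth. Among 87 counted pairs that 71 reactions of the class form, the median size of a barrier's move is 2.1 kcal/mol, that of a gap's move 0.1 kcal/mol; 0.3 kcal/mol or less is the move of eight gaps in ten; 49 of the pairs have a gap that is called at M06-2X/def2-TZVP: at ωB97M-V/def2-TZVP the order is kept in 47 of these, turned round in none and too close to call in 2; this pair is among those counted. If a further pair of this class is in question, the gap at M06-2X/def2-TZVP stands for the gap at ωB97M-V/def2-TZVP, give or take 0.3 kcal/mol in eight cases of ten; against a gap's 0.1 kcal/mol, a barrier's own median move is 2.1 kcal/mol: twice as much or more; none of these numbers says how accurate either level is. The gap of this pair moves by 0.0 kcal/mol, which lies within the 0.3 kcal/mol that covers eight cases of ten; the order of the two holds, with the oxazol-2-yl member the lower at M06-2X/def2-TZVP as at ωB97M-V/def2-TZVP.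

How often such an estimate holds was counted on some computed cases of the class; for further cases it may hold less often.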